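Notes to self, reading `Fc1ccc([C:3]#[N+:4][N-:7][C:8](c2ccccc2)=[O:6])cc1>>Fc1ccc(-[c:3]2[o:6][c:8](-c3ccccc3)[n:7][n:4]2)cc1`: C3 carries a phenyl ring with fluorine para to it, and C8 carries an unsubstituted phenyl ring. Those two aryl groups are what sits on the reacting end of the molecule, with C3 at one end of the chain and C8 next to O6 at the other. The reactant is one open chain, C3, N4, N7, C8, O6, running between the two aryl groups. C3 is triple-bonded to N4, and N4 has the formal plus charge. N4 is singly bonded to N7, which has the formal minus charge. N7 is singly bonded to C8, the carbonyl carbon, and C8 is double-bonded to O6. The molecule is neutral overall, and the drawing is an isomerisation: one molecule in, one molecule out. The two ends of the chain join: C3-O6 forms and closes a five-membered ring. In the same step C3-N4 goes from a triple to a double bond, C8-O6 drops to a single bond and N7-C8 rises to a double bond. The product is a neutral ring with no formal charges, and O6 is now bonded to both C3 and C8.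

For this reaction's class there is a card (the numbers of one class's reactions, counted together), made from 36 reactions that we computed ourselves; as drawn, each is a ring closure of an N-acyl nitrile imine to a 1,3,4-oxadiazole; these reactions all start from a nitrile imine with a carbon-bound group on the nitrile carbon and an acyl, methoxycarbonyl, dimethylcarbamoyl or (methylthio)carbonyl group on the end nitrogen. Electronic energies throughout, at ωB97M-V/def2-TZVP//B3LYP-D3(BJ)/def2-SVP in the gas phase; barriers are measured from the minimum at the reactant end of the path. Half of the card's barriers lie under 5.1 kcal/mol, half over it; the middle eight tenths reach from 4.8 kcal/mol to 5.7 kcal/mol. Estimating each member by the median of all the others gives a mean absolute error of 0.4 kcal/mol, and 100% of the members come out within two kcal/mol. For this reaction, left out of the count, the card says 5.1 kcal/mol. 5.0 kcal/mol is the barrier from this reaction's own calculation. That lies inside the span of the card's middle eight tenths. Estimate and calculation lie 0.1 kcal/mol apart, the estimate too high; on the mean the card errs by 0.4 kcal/mol, so this miss is the smaller. At the saddle point, the card has C3-O6 between 2.28 Å and 2.31 Å in eight of ten reactions and estimates 2.30 Å; calculated: 2.31 Å.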